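`O=[C:3]1[C@H:8]2[CH:4]=[CH:11][C@@H:10]([O:7]1)[CH:9]=[CH:1]2>>O=[C:3]=[O:7].[cH:8]1[cH:4][cH:11][cH:10][cH:9][cH:1]1`

`O=[C:3]1[C@@H:8]2[CH:4]=[CH:11][C@H:10]([O:7]1)[C:9](c1ccccn1)=[CH:1]2>>O=[C:3]=[O:7].c1ccc(-[c:9]2[cH:10][cH:11][cH:4][cH:8][cH:1]2)nc1`

Read from left to right, both reactions drawn here are of one class: each is a retro-Diels-Alder loss of carbon dioxide from the bicyclic adduct of a 2-pyrone and an alkyne.

Same in both: the starting molecule is a bicycle with bridgeheads C8 and C10, joined by three bridges of two atoms each. One bridge is the lactone unit: C3 is bonded to C8 and carries the carbonyl oxygen, and O7 links C3 to C10. The other two bridges are alkenes. C4-C11 is drawn double, with C4 on C8 and C11 on C10. C1-C9 is also drawn double, with C1 on C8 and C9 on C10. The carbons C8, C4, C11, C10, C9 and C1 make up a six-membered ring, and C3 and O7 span it.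

Two bonds break: C8-C3 and C10-O7. No bond forms between atoms that were apart. O7-C3 rises to a double bond, and C3 leaves with both its oxygens as carbon dioxide. The six ring carbons stay joined and make up a benzene ring in the product.

The changed group sits on C9. In the hydrogen member, C9 carries a hydrogen. In the 2-pyridyl member, it carries a pyridine ring, attached through the ring carbon next to the ring nitrogen. C9 is neither of the atoms at a breaking bond's bridgehead end, but it is bonded directly to C10, which loses O7. C1 stands between C9 and C8, which loses C3.

The products are carbon dioxide in both cases, plus benzene from the hydrogen member. The 2-pyridyl member gives a benzene ring with the pyridine ring still on C9.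

Both members' barriers are counted from the reactant at its lowest located minimum; two barriers that lie 1.0 kcal/mol or less apart count as too close to call; the numbers compared are electronic energies in the gas phase; the energies at both levels rest on the geometries optimised at B3LYP-D3(BJ)/def2-SVP.

The barriers at B3LYP-D3(BJ)/def2-SVP are 13.9 kcal/mol for the hydrogen member and 16.1 kcal/mol for the 2-pyridyl member; the hydrogen member's is the lower by 2.2 kcal/mol.

At B3LYP-D3(BJ)/def2-TZVP the barrier is 12.2 kcal/mol for the hydrogen member and 14.3 kcal/mol for the 2-pyridyl member; between the two lies a gap of 2.1 kcal/mol, the hydrogen member being the lower.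

Going from B3LYP-D3(BJ)/def2-SVP to B3LYP-D3(BJ)/def2-TZVP, the barrier of the hydrogen member moves by -1.7 kcal/mol, that of the 2-pyridyl member by -1.8 kcal/mol; with its sign, as the 2-pyridyl member's barrier less the hydrogen member's, the gap reads +2.2 kcal/mol and then +2.1 kcal/mol: a move of 0.1 kcal/mol.

Over 329 counted pairs, made of 247 reactions of this class, a barrier's move has a median size of 1.6 kcal/mol, a gap's move one of 0.2 kcal/mol, and eight of ten gaps move by no more than 0.3 kcal/mol; of the 129 pairs with a called gap at B3LYP-D3(BJ)/def2-SVP the order is the same at B3LYP-D3(BJ)/def2-TZVP for 111, the other way round for none and too close to call for 18; this pair is among those counted.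

For a further pair of this class, the estimate of the gap at B3LYP-D3(BJ)/def2-TZVP is the gap at B3LYP-D3(BJ)/def2-SVP, to within 0.3 kcal/mol in eight cases of ten; the barriers themselves move at least twice as far: 1.6 kcal/mol in the median against 0.2 kcal/mol; what is counted is what the change of level does to a pair's gap, not the error of either level.

With 0.1 kcal/mol, the move of this pair's gap lies within the allowance of 0.3 kcal/mol; and the order stands: the lower barrier is the hydrogen member's at B3LYP-D3(BJ)/def2-SVP and at B3LYP-D3(BJ)/def2-TZVP.

How often such an estimate holds was counted on some computed cases of the class; for further cases it may hold less often.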